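Question: which bonds have to be made and broken between the labelled atoms of `O=[C:3]1[CH2:2][C@:1](c2ccc(Br)cc2)(C(F)(F)F)[O:5]1>>O=[C:3]=[O:5].FC(F)(F)[C:1](c1ccc(Br)cc1)=[CH2:2]`, and what stands at each of those atoms?

As drawn, from left to right, this step is a loss of carbon dioxide from a beta-lactone ([2+2] cycloreversion to an alkene).

Two bonds break: C2-C3 and C1-O5. These two share no atom, and their loss divides the reactant into two fragments, one holding C1 and C2, the other holding C3 and O5. No bond forms between atoms that begin unbonded. The new bonding lies in two bonds already drawn: C1-C2 rises to a double bond, and O5-C3 rises to a double bond.

The reactant is a lactone with a four-membered ring of C1, C2, C3 and O5. O5 is the ring oxygen, joined to C1 and to C3. C3 is the carbonyl carbon and carries the one oxygen outside the ring. C2 is a methylene carbon that links C3 to C1. C1 carries a trifluoromethyl group and a para-bromophenyl group beside its ring bonds to C2 and O5, and it is drawn as a stereocentre of defined configuration.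

On the product side, C3 stands in carbon dioxide between O5 and the former carbonyl oxygen. The other product is an alkene with C2 as its methylene end and C1 as the end that bears both substituents, and this alkene has no stereocentre.

Each barrier stands above the reactant at its lowest located minimum; one level serves throughout, B3LYP-D3(BJ)/def2-SVP, and the energies are electronic; a solvent model enters by single points alone, on the geometries optimised in the gas phase.

This step's barrier stands at 38.0 kcal/mol in the gas phase and at 35.6 kcal/mol in a conductor-like polarizable continuum model of acetonitrile, a shift of -2.4 kcal/mol with the change of medium.

In the class as counted, 172 steps, this change of medium moves the barrier by -4.1 kcal/mol in the median; -6.8 kcal/mol to -0.6 kcal/mol covers eight of ten steps; this step belongs to those counted and lies within that span.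

When a further step of the class is taken up, take 4.1 kcal/mol off its barrier in the gas phase to estimate the one in the conductor-like model of acetonitrile, plus or minus 3.5 kcal/mol, the farthest that the span runs from its median; no error of a continuum model is in that margin, only the spread of the shift; the margin of this class is larger than half of its median shift (3.5 kcal/mol against 4.1 kcal/mol): in eight of ten counted steps the barrier shifts the same way, by -6.8 kcal/mol at one end and -0.6 kcal/mol at the other.

This step's barrier by the rule is 38.0 kcal/mol less 4.1 kcal/mol, which is 33.9 kcal/mol; computed in the conductor-like model of acetonitrile, the barrier is 35.6 kcal/mol, and that leaves 1.7 kcal/mol, inside the margin; without the 4.1 kcal/mol of the rule the gap is 2.4 kcal/mol. With the geometries unchanged, a better level, ωB97M-V/def2-TZVP, gives this step a gas-phase barrier of 45.4 kcal/mol.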